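`Fc1c(F)c(F)c(-c2ccc[c:1]([N:5]=[N+:8]=[N-:6])[n:4]2)c(F)c1F`

On the left of the reaction, C1 of a pyridine ring carries an azide group and has the ring nitrogen N4 as its neighbour: `Fc1c(F)c(F)c(-c2ccc[c:1]([N:5]=[N+:8]=[N-:6])[n:4]2)c(F)c1F>>Fc1c(F)c(F)c(-c2ccc[c:1]3[n:5][n:8][n:6][n:4]23)c(F)c1F`. The step drawn here, read from left to right, is an azide-tetrazole ring closure. The reactant, `[N-:6]=[N+:8]=[N:5][c:1]1cccc(-c2c(F)c(F)c(F)c(F)c2F)[n:4]1`, has a six-membered ring of five carbons and one nitrogen, with two substituents. The azide group is a chain of three nitrogens, N5, N8 and N6, attached to C1 through N5. N8 carries a formal positive charge and the end atom N6 a formal negative charge. The second substituent is a pentafluorophenyl group, a benzene ring with five fluorine atoms, and it stands on the other ring carbon bonded to N4. In the reactant, N4 is bonded to two ring carbons and N6 to N8 alone. The product, `Fc1c(F)c(F)c(-c2ccc[c:1]3[n:5][n:8][n:6][n:4]23)c(F)c1F`, is a bicyclic molecule with no formal charges. Its new bond is N4-N6, which joins the end of the chain to the ring nitrogen; no bond is gone. A five-membered ring results, built from C1, N5, N8, N6 and N4: one carbon and four nitrogens. This ring shares C1 and N4 with the six-membered ring. N4 has three bonds in the product, to C1, to the carbon bearing the pentafluorophenyl group and to N6. C1-N5, drawn single in the reactant, gains double-bond character in the product, where it is a bond of the new ring. The comparison is of electronic energies in the gas phase; each reaction energy is taken between the reactant and the product, each at its lowest located minimum; the two levels differ in how the energy is computed, not in the structures: the geometries are those of B3LYP-D3(BJ)/def2-SVP. The reaction energy of this step is -0.2 kcal/mol at M06-2X/def2-TZVP, -2.7 kcal/mol at ωB97M-V/def2-TZVP, a shift of -2.5 kcal/mol. In this class, with 401 steps counted, the shift has a median of -2.4 kcal/mol, eight of ten from -2.9 kcal/mol to -2.2 kcal/mol; this step is among those counted and lies inside that span. Given a further step of the class, take 2.4 kcal/mol off its reaction energy at M06-2X/def2-TZVP to estimate the one at ωB97M-V/def2-TZVP, give or take 0.5 kcal/mol, as far as that span reaches from the median; the margin tells how well the one level can stand in for the other in this class, not how accurate either is. Worked on this step, -0.2 kcal/mol less 2.4 kcal/mol makes -2.6 kcal/mol; the calculation at ωB97M-V/def2-TZVP has -2.7 kcal/mol, a gap of 0.1 kcal/mol, inside the margin.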